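`CO[c:4]1[cH:3][cH:9]oc(=O)[cH:8]1.C[C:6]#[C:1]Br`

Notes on this step, drawing first. C4 carries the methoxy group and sits between C3 and C8. C8 is bonded to the ring carbonyl carbon, and C9 is bonded to the ring oxygen. On the alkyne, C6 carries the methyl group and C1 carries the bromine. The step as drawn: `CO[c:4]1[cH:3][cH:9]oc(=O)[cH:8]1.C[C:6]#[C:1]Br>>CO[C:4]1=[CH:3][C@H:9]2OC(=O)[C@@H:8]1[C:6](C)=[C:1]2Br`

As drawn, from left to right, this step is a Diels-Alder reaction of a 2-pyrone with an alkyne.

Two bonds form, C8-C6 and C9-C1. In the drawn product C4-C3 rises to a double bond, C8-C4 and C3-C9 drop to single bonds, and C6-C1 drops to a double bond.

The forecaster pictured the pyrone as a mildly activated diene. It reasoned that the methoxy group on C4 would push density toward C8 and make that end the more nucleophilic. The forecaster judged the alkyne a poor partner, and it reasoned that the pyrone would lose some delocalization on reacting. The forecaster expected a barrier typical of a pyrone meeting an unactivated alkyne. It expected C8-C6 to form first, with C9-C1 lagging because the bromine on C1 and the nearby ring oxygen would slow that end. The forecaster assumed little charge separation and a strongly exothermic outcome, so it concluded that the transition state should be central. The forecaster also expected one stage, with both bonds closing across a single saddle point.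

Now the path itself. The level is B3LYP-D3(BJ)/def2-SVP in the gas phase and the energies are given in electronic energy, unless something else is named; a barrier is counted from the complex of the two partners. The bond orders are of Wiberg's kind, in the IAO basis and the charges are IAO charges.

Start with the pairs C8 and C6, C9 and C1. 1% into the stretch of the path in which the bonds change, the electronic energy at B3LYP-D3(BJ)/def2-SVP in the gas phase stands at 17.2 kcal/mol above the complex of the two partners; C8-C6 is 2.72 Å long (bond order 0.05), C9-C1 is 2.61 Å long (0.06).

Where does the transition state lie? The transition state comes at 37% of the stretch of the path in which the bonds change. The blind forecast that the transition state would be central does not hold: the two forming bonds have made 31% of their change in bond order at the transition state, on average: by that measure (under 40% early, over 60% late) it is early; where it lies on the way, in per cent of the stretch, is another measure.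

How high is that saddle point? With the geometry kept, the calculation gives a barrier in electronic energy above the complex of the two partners at ωB97M-V/def2-TZVP//B3LYP-D3(BJ)/def2-SVP in the gas phase that comes to 30.3 kcal/mol. The path itself has a barrier in electronic energy above the complex of the two partners at B3LYP-D3(BJ)/def2-SVP in the gas phase that comes to 27.8 kcal/mol. The blind forecast of 24.0 kcal/mol for the barrier in electronic energy above the complex of the two partners at B3LYP-D3(BJ)/def2-SVP in the gas phase was 3.8 kcal/mol too low.

Do C8-C6 and C9-C1 change together or one after the other? C8-C6 is half changed at 54% of the stretch of the path in which the bonds change; C9-C1 is half changed at 46% of that stretch. The blind forecast that C8-C6 would change before C9-C1 along the path has the numbers leaning against it: they put C9-C1 ahead, though not by enough on every measure for a firm call.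

The forecast that the path would run in one stage holds: the path runs in one stage.

Look once more at C8-C6 and C9-C1. 99% into the stretch of the path in which the bonds change, the electronic energy at B3LYP-D3(BJ)/def2-SVP in the gas phase stands at 17.8 kcal/mol below the complex of the two partners; C8-C6 is 1.66 Å long (bond order 0.88), C9-C1 is 1.56 Å long (0.96).

The point at 99% of that stretch is not the path's end: its energy stands 16.2 kcal/mol above the minimum at the product end of the path. The step has a reaction energy in electronic energy between the minima at the two ends of the path at B3LYP-D3(BJ)/def2-SVP in the gas phase that comes to -34.0 kcal/mol.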